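`CC(C)(C)O/[CH:8]=[CH:2]/[O:1][CH2:4][C:9]#[CH:7]>>CC(C)(C)O[C@H:8]([CH:7]=[C:9]=[CH2:4])[CH:2]=[O:1]`

`CCOC(=O)/[CH:8]=[CH:2]/[O:1][CH2:4][C:9]#[CH:7]>>CCOC(=O)[C@H:8]([CH:7]=[C:9]=[CH2:4])[CH:2]=[O:1]`

As drawn, from left to right, either reaction is a propargyl Claisen-type [3,3]-sigmatropic rearrangement to an allene.

Both the tert-butoxy member and the ethoxycarbonyl member rest on one reacting chain of six atoms. C8 is doubly bonded to C2, C2 carries O1, O1 is joined to the methylene carbon C4, and C4 is attached to C9, which is triply bonded to the terminal carbon C7. Each reactant is a propargyl vinyl ether, with the alkene on one side of O1 and the alkyne on the other. In both reactions, the new bond C8-C7 forms and O1-C4 breaks. The reacting atoms form a ring of six atoms at the transition state. C2-O1 rises to a double bond, C8-C2 drops to a single bond, C4-C9 rises to a double bond, and C9-C7 changes from a triple to a double bond. The one group that is changed stands on C8, an atom that gains a bond: the tert-butoxy member has the oxygen of a tert-butoxy group attached there, the ethoxycarbonyl member the carbonyl carbon of an ethyl ester. Each product is an aldehyde, with C2 as its carbonyl carbon and O1 as its oxygen. C8 becomes a stereocentre bearing a hydrogen, C2, C7 and the changed group. C7, C9 and C4 make up an allene that ends in a methylene group at C4.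

Every barrier below is computed at B3LYP-D3(BJ)/def2-SVP in the gas phase; gaps of 1.0 kcal/mol or less are left uncalled; for either member a barrier is the height above the reactant at its lowest located minimum; both kinds of energy are asked on one set of geometries, optimised at B3LYP-D3(BJ)/def2-SVP, with the harmonic frequencies from there; 298.15 K and 1 atm, ideal gas, are the conditions of the free energies. In electronic energy one finds a barrier of 23.1 kcal/mol for the tert-butoxy member and of 30.2 kcal/mol for the ethoxycarbonyl member, a gap of 7.1 kcal/mol with the tert-butoxy member as the lower. The barriers in free energy are 23.1 kcal/mol for the tert-butoxy member and 28.4 kcal/mol for the ethoxycarbonyl member: the tert-butoxy member has the lower one, by 5.3 kcal/mol. The barriers move by 0.0 kcal/mol for the tert-butoxy member and by -1.8 kcal/mol for the ethoxycarbonyl member between electronic energy and free energy; with its sign, as the ethoxycarbonyl member's barrier less the tert-butoxy member's, the gap reads +7.1 kcal/mol and then +5.3 kcal/mol: a move of 1.8 kcal/mol. With 79 pairs of 54 reactions of this class counted, a gap moves by 0.5 kcal/mol in the median where a barrier moves by 1.0 kcal/mol (sizes alone), and by 1.0 kcal/mol or less in eight pairs of ten; 64 of the pairs have a gap that is called in electronic energy: in free energy the order is kept in 62 of these, turned round in none and too close to call in 2; the count holds this pair too. Should a further pair of this class come up, the gap in free energy is estimated as the gap in electronic energy, plus or minus 1.0 kcal/mol in eight cases of ten; the barriers themselves move at least twice as far: 1.0 kcal/mol in the median against 0.5 kcal/mol; how true the harmonic treatment is lies outside these numbers. This pair's gap moves by 1.8 kcal/mol, beyond the 1.0 kcal/mol that eight of ten keep; the tert-butoxy member has the lower barrier in electronic energy and in free energy alike: the order holds.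

How often such an estimate holds was counted on some computed cases of the class; for further cases it may hold less often.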